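The bonds to be made and broken all stand in this one line: `CC(C)C[C:2]1=[CH:8][CH2:9][C:4](=O)[O:1][CH2:6]1>>CC(C)C[C:2]([CH:8]=[CH2:9])=[CH2:6].O=[C:4]=[O:1]`. Two bonds break, C9-C4 and C6-O1, and no bond forms between atoms that were apart in the ring. The other changes are changes of order. C9-C8 rises to a double bond. C2-C6 rises to a double bond. O1-C4 rises to a double bond. C8-C2 drops to a single bond.

As a synthetic chemist I read the starting material `CC(C)C[C:2]1=[CH:8][CH2:9][C:4](=O)[O:1][CH2:6]1` as a lactone: a ring of six atoms, with O1 and C4 as the ester link. C6 is the methylene on the oxygen side, C9 is the methylene on the carbonyl side, and the ring alkene lies between C2 and C8. The isobutyl group hangs on C2. Arrow pushing runs around the ring: three electron pairs shift, one from each of the two bonds that break and one from the ring alkene. Nothing else in the molecule is touched. What leaves is `O=C=O`, carbon dioxide, and what stays is the diene `[CH2:9]=[CH:8][C:2](=[CH2:6])CC(C)C`, with C6 and C9 as its two methylene ends and the isobutyl group on an inner carbon. Read backwards, the ends of that diene take up one carbon-oxygen double bond of carbon dioxide. How high is the barrier for pushing carbon dioxide out of this ring?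

No structure was relaxed in a solvent: each number there rests on single points at the gas-phase geometries and is set against the gas phase; energies are electronic, at B3LYP-D3(BJ)/def2-SVP, the barrier counted from the minimum at the reactant end of the path; 0.5 kcal/mol or less counts as about the same. The calculation gives the ring opening a barrier of 40.9 kcal/mol in the gas phase. The isobutyl group on C2 stands outside the bonds that change. The conductor-like model lowers the barrier by 2.6 kcal/mol in acetonitrile and lowers it by 1.3 kcal/mol in toluene. The carbonyl oxygen on C4 carries no label in the reactant, and it ends up as the second oxygen of carbon dioxide. SMD lowers the barrier by 2.0 kcal/mol in acetonitrile and lowers it by 0.9 kcal/mol in toluene. O1 is the ring oxygen, bonded to both C4 and C6 in `CC(C)C[C:2]1=[CH:8][CH2:9][C:4](=O)[O:1][CH2:6]1`. For acetonitrile SMD leaves the barrier 0.6 kcal/mol above the conductor-like model's, the larger of the two gaps between the models. By charge is meant the IAO charge. The labelled atoms are the six ring atoms O1, C4, C9, C8, C2 and C6 as drawn, where C9-C4 and C6-O1 break, C9-C8, C2-C6 and O1-C4 rise to double bonds, and C8-C2 drops to a single bond. Signs aside, the labelled atoms bear about as much charge at the transition state as at the reactant end of the path. Take 100 steps computed alike whose labelled atoms bear about as much charge, signs aside, at the transition state: acetonitrile in the conductor-like model lowers the barrier in 48 of them, leaves it about the same in 35 and raises it in 17; this step is among the 48 with the lower barrier; in SMD acetonitrile lowers this step's barrier.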